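`C[N+:4](=[CH2:5])[CH-:1][C:10](C1CC1)=[C:7](C)[CH3:2]`

Start with the groups around the reacting atoms. N4 bears a methyl group and a formal positive charge, and it is double-bonded to the methylene carbon C5. N4 is also joined to C1, a carbon with one hydrogen and a formal negative charge. C1 is joined to C10, which bears a cyclopropyl ring, and C10 is double-bonded to C7. C7 carries two methyl groups. The carbon of one of them is C2, and H2 is one of its three hydrogens. The change as drawn is `C[N+:4](=[CH2:5])[CH-:1][C:10](C1CC1)=[C:7](C)[CH3:2]>>C[N:4]([CH3:5])/[CH:1]=[C:10](/C1CC1)[C:7](C)=[CH2:2]`.

The step drawn here, read from left to right, is a [1,6] shift of hydrogen from a methyl group, cis to the dipole on the far carbon of the vinyl group, to the methylene end of a vinyl azomethine ylide, giving an N-methyl-1-aminodiene.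

Reading the two sides against each other, H2-C5 forms and H2-C2 breaks. The atoms between C2 and C5 along the chain are C7, C10, C1 and N4. In the drawing, C2-C7 rises to a double bond and C10-C1 rises to a double bond. C7-C10 drops to a single bond, and N4-C5 drops to a single bond. C5 ends as a second methyl group on N4, and C2 ends as the methylene end of the diene. The cyclopropyl ring stays on C10 on both sides. The formal charges on N4 and C1 are absent from the right-hand side, which is drawn as a neutral molecule.

For all that comes next, unless something else is named, barriers are counted from the minimum at the reactant end of the path and given in electronic energy, in the gas phase, at B3LYP-D3(BJ)/def2-SVP, and bond orders are Wiberg bond orders in the IAO basis. The atoms to watch are H2, C2 and C5. In the calculation, once 1% of the stretch of the path in which the bonds change lies behind, the electronic energy at B3LYP-D3(BJ)/def2-SVP in the gas phase has come to 0.9 kcal/mol above the minimum at the reactant end of the path; H2-C5 measures 1.99 Å (bond order 0.09), H2-C2 measures 1.13 Å (0.85).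

Where on the path does the transition state lie? The transition state lies at 44% of the stretch of the path in which the bonds change.

How high is the barrier? The climb comes out as a 3.4 kcal/mol barrier at B3LYP-D3(BJ)/def2-SVP in the gas phase, in electronic energy, above the minimum at the reactant end of the path. Beside it the calculation gives a 6.7 kcal/mol barrier at ωB97M-V/def2-TZVP//B3LYP-D3(BJ)/def2-SVP in the gas phase, in electronic energy, above the minimum at the reactant end of the path.

How far have the forming and breaking bonds changed at the transition state, on the scale of bond order? At the transition state the two forming and breaking bonds stand, on average, at 34% of their change in bond order; under 40% counts as early and over 60% as late, so it is early; the per cent of the stretch measures something else, the place on the way.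

The next place to look is again at H2, C2 and C5. On the computed path, once 77% of the stretch of the path in which the bonds change lies behind, the electronic energy at B3LYP-D3(BJ)/def2-SVP in the gas phase has come to 11.0 kcal/mol below the minimum at the reactant end of the path; H2-C5 measures 1.12 Å (bond order 0.82), H2-C2 measures 1.75 Å (0.11).

The point at 77% of that stretch is not the path's end: its energy stands 11.5 kcal/mol above the minimum at the product end of the path. For the step the calculation gives a -22.5 kcal/mol reaction energy at B3LYP-D3(BJ)/def2-SVP in the gas phase, in electronic energy, between the minima at the two ends of the path.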